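The ring of atoms in which the bonds change can be traced from the reaction as drawn: `C=CC[N+:9](=[CH2:4])[O-:2].C[C:1]#[C:7]CO>>C=CC[N:9]1[CH2:4][C:1](C)=[C:7](CO)[O:2]1`. The step drawn here, read from left to right, is a 1,3-dipolar cycloaddition of a nitrone to an alkyne. At the saddle point the reacting atoms form a ring of five atoms, three of them from the nitrone `C=CC[N+:9](=[CH2:4])[O-:2]` and two from the alkyne `C[C:1]#[C:7]CO`. The nitrone contributes C4, N9 and O2. N9 stands at the centre of this unit: it carries a formal positive charge, it is doubly bonded to the methylene carbon C4, and it is singly bonded to O2, which carries a formal negative charge. The alkyne contributes C1 and C7, which are joined by a triple bond.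

Two bonds form in this step. C4-C1 joins the methylene carbon of the nitrone to one alkyne carbon, and O2-C7 joins the oxygen of the nitrone to the other alkyne carbon. As drawn, C4-N9 drops to a single bond. C1-C7 is a triple bond in the alkyne and a double bond in the product. N9 and O2 stay joined, and the two formal charges of the nitrone are absent from the product as drawn.

The groups at the reacting atoms can be read off the same structures. C4 carries two hydrogens and nothing else beyond its bond to N9. C1 bears a methyl group, and C7 bears a hydroxymethyl group, so neither alkyne carbon carries a hydrogen. The hydroxyl oxygen of that group stands one carbon away from C7 and is drawn unchanged. N9 bears an allyl group, attached through its methylene carbon, and the carbon-carbon double bond of that group is drawn the same on both sides of the reaction. As drawn, then, the methyl-bearing carbon C1 is the partner of C4, and the hydroxymethyl-bearing carbon C7 is the partner of O2. In the product `C=CC[N:9]1[CH2:4][C:1](C)=[C:7](CO)[O:2]1` the ring runs from N9 through C4, C1, C7 and O2 back to N9, with the allyl group on N9, the methyl group on C1 and the hydroxymethyl group on C7.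

At B3LYP-D3(BJ)/def2-SVP in the gas phase: electronic energies, counted from the complex of the two partners; a bond's progress is the share made of its change in Wiberg bond order between the path's two ends. The step has a barrier of 19.6 kcal/mol and a reaction energy of -34.3 kcal/mol. At the saddle point C4-C1 measures 2.07 Å (bond order 0.40) and O2-C7 measures 2.26 Å (bond order 0.27). At the saddle point the two forming bonds have come 33% of their way on the mean; its class, 223 steps computed alike, has a median of 31%, with eight of ten from 28% to 33%: this step lies at the upper edge of that span. Up to a reaction energy of -43.3 kcal/mol, their median, these steps make up the more downhill half, with saddle points at a median of 29%; the other half at 32%: in this class the bonds have come less far at the saddle points of the more downhill steps; this step is of the less downhill half. Three classes, computed alike and ordered by their median reaction energies, each with that median and, behind it, the median of how far the bonds have come at its saddle points: this step's own class, 223 steps: -43.3 kcal/mol, 31%; 162 steps of the kind a [3,3]-sigmatropic rearrangement of an allylic cyanate or thiocyanate to an isocyanate or isothiocyanate: -29.8 kcal/mol, 38%; 74 steps of the kind a loss of dinitrogen from a 2,5-disubstituted tetrazole to a nitrile imine: +20.4 kcal/mol, 68%.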